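What can be read off the drawings before any energy is asked for? The reaction is `[O:4]=[CH2:7].C/[C:5](C1CC1)=[O+:9]\[O-:6]>>C[C@@:5]1(C2CC2)[O:4][CH2:7][O:6][O:9]1`. In `C/[C:5](=[O+:9]\[O-:6])C1CC1` the carbon C5 carries a methyl group and a cyclopropyl ring and is doubly bonded to O9, which bears the formal positive charge; O6, with the formal negative charge, hangs on O9. In `[CH2:7]=[O:4]` the carbon C7 carries only hydrogens beside O4. C5-O4 forms and O6-C7 forms, so the product `C[C@@]1(C2CC2)OCOO1` holds a five-membered ring with three oxygens.

How high would one place the saddle point from this alone? The forecaster reasoned that the methyl and cyclopropyl groups would stabilise the dipole and hamper the approach to its carbon. It thought that the open aldehyde partner should be attacked easily, so the barrier was expected to lie just above the separated molecules. For the reaction energy the forecaster argued that trading two pi bonds for two sigma bonds should release much energy, and it reasoned that the stabilised dipole and the ring would trim the release.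

Which convention has to be fixed before a number means anything? Here barriers are counted from the separated molecules; unless something else is named they are given in electronic energy, in the gas phase, at ωB97M-V/def2-TZVP//B3LYP-D3(BJ)/def2-SVP. Under it the saddle point shows a barrier of -9.8 kcal/mol in electronic energy above the separated molecules at ωB97M-V/def2-TZVP//B3LYP-D3(BJ)/def2-SVP in the gas phase. The blind forecast of 4.0 kcal/mol for the barrier in electronic energy above the separated molecules at ωB97M-V/def2-TZVP//B3LYP-D3(BJ)/def2-SVP in the gas phase lies 13.8 kcal/mol over the calculated value. On the energy of the whole step, the blind forecast of -44.0 kcal/mol for the reaction energy in electronic energy between the separate, relaxed molecules of the two sides at ωB97M-V/def2-TZVP//B3LYP-D3(BJ)/def2-SVP in the gas phase lies 8.3 kcal/mol over the calculated value.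

What does the same saddle point look like in other kinds of energy? With vibrations at rest included, the calculation finds a barrier of -7.0 kcal/mol in electronic energy with zero-point energy above the separated molecules at ωB97M-V/def2-TZVP//B3LYP-D3(BJ)/def2-SVP in the gas phase. The thermal step leads to a barrier of -8.1 kcal/mol in enthalpy above the separated molecules at ωB97M-V/def2-TZVP//B3LYP-D3(BJ)/def2-SVP in the gas phase. Next comes a barrier of 4.4 kcal/mol in free energy (harmonic, 1 atm) above the separated molecules at ωB97M-V/def2-TZVP//B3LYP-D3(BJ)/def2-SVP in the gas phase. How are soft vibrations to be trusted? In the treatment after Grimme each vibration's entropy lies between that of a harmonic oscillator and that of a free rotor, closer to the rotor the softer the vibration, while zero-point energy and enthalpy stay harmonic. So treated, the system has a barrier of 4.6 kcal/mol in free energy (low modes after Grimme, 1 atm) above the separated molecules at ωB97M-V/def2-TZVP//B3LYP-D3(BJ)/def2-SVP in the gas phase. Which standard state is meant? The other choice yields a barrier of 2.5 kcal/mol in free energy (harmonic, 1 M) above the separated molecules at ωB97M-V/def2-TZVP//B3LYP-D3(BJ)/def2-SVP in the gas phase.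

From where else may one count? The two partners form a complex ahead of the saddle point, and from there the climb comes out as a barrier of 1.4 kcal/mol in electronic energy above the complex of the two partners at ωB97M-V/def2-TZVP//B3LYP-D3(BJ)/def2-SVP in the gas phase. The free-energy counterpart is a barrier of 2.9 kcal/mol in free energy (harmonic, 1 M) above the complex of the two partners at ωB97M-V/def2-TZVP//B3LYP-D3(BJ)/def2-SVP in the gas phase. How far apart do the two zeros lie on the geometry's own surface? There, counted from the complex of the two partners the barrier in electronic energy at B3LYP-D3(BJ)/def2-SVP in the gas phase is 14.5 kcal/mol higher than counted from the separated molecules. One caution: in a basis of this size each partner borrows the other's basis functions once the two are close, which lowers the complex and the transition state by a few kcal/mol against the separated molecules (basis-set superposition).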